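`C[Si:8](C)(C)[C@@H:4]1[CH:5]=[CH:3][CH:6]=[C:9]1c1ccco1>>C[Si:8](C)(C)[C@:9]1(c2ccco2)[CH:4]=[CH:5][CH:3]=[CH:6]1`

`C[Si:8](C)(C)[C@H:4]1[CH:5]=[CH:3][CH:6]=[C:9]1c1ncco1>>C[Si:8](C)(C)[C@@:9]1(c2ncco2)[CH:4]=[CH:5][CH:3]=[CH:6]1`

Each of the two reactions drawn here, read from left to right, is a [1,5]-sigmatropic shift of a silyl group around a cyclopentadiene ring.

The single change between the two structures is one atom of the side ring: beside the carbon that ties this ring to the cyclopentadiene, the 2-furyl member has a carbon bearing hydrogen and the oxazol-2-yl member has a nitrogen. Nothing else differs. Each reactant is a cyclopentadiene, five ring carbons, with a trimethylsilyl group on its one saturated ring carbon and the side ring on the neighbouring ring carbon. Labels for my own use, the same in both members: Si8 is the silicon, C4 bears it along with a hydrogen, and C9 bears the side ring. The ring runs C4, C5, C3, C6, C9 and closes back to C4. Si8-C9 forms and Si8-C4 breaks. Inside the ring, C4-C5 rises to a double bond, C6-C3 rises to a double bond, C9-C6 drops to a single bond and C3-C5 drops to a single bond. The varied group therefore sits directly on a reacting atom, C9, the one that gains the bond to silicon. Each product has the trimethylsilyl group and the side ring on C9, now the saturated ring carbon, while C4 keeps its hydrogen.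

The energies at both levels rest on the geometries optimised at B3LYP-D3(BJ)/def2-SVP; all barriers here are electronic energies in the gas phase; for either member a barrier is the height above the reactant at its lowest located minimum; a gap is called only where it is larger than 1.0 kcal/mol.

At B3LYP-D3(BJ)/def2-SVP the calculation gives 17.4 kcal/mol for the 2-furyl member and 16.8 kcal/mol for the oxazol-2-yl member; at 0.6 kcal/mol apart the two are too close to call.

At ωB97M-V/def2-TZVP one finds a barrier of 15.4 kcal/mol for the 2-furyl member and of 14.0 kcal/mol for the oxazol-2-yl member; between the two lies a gap of 1.4 kcal/mol, the oxazol-2-yl member being the lower.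

The change from B3LYP-D3(BJ)/def2-SVP to ωB97M-V/def2-TZVP moves the 2-furyl member's barrier by -2.0 kcal/mol and the oxazol-2-yl member's by -2.8 kcal/mol; with its sign, as the oxazol-2-yl member's barrier less the 2-furyl member's, the gap reads -0.6 kcal/mol and then -1.4 kcal/mol: a move of 0.8 kcal/mol.

Over 132 counted pairs, made of 107 reactions of this class, a barrier's move has a median size of 1.8 kcal/mol, a gap's move one of 0.6 kcal/mol, and eight of ten gaps move by no more than 1.0 kcal/mol; 98 of the pairs have a gap that is called at B3LYP-D3(BJ)/def2-SVP: at ωB97M-V/def2-TZVP the order is kept in 96 of these, turned round in none and too close to call in 2; this pair is one of those counted.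

Turning to a further pair of the class, the gap at B3LYP-D3(BJ)/def2-SVP carries over to ωB97M-V/def2-TZVP as it is, within 1.0 kcal/mol in eight cases of ten; against a gap's 0.6 kcal/mol, a barrier's own median move is 1.8 kcal/mol: twice as much or more; these numbers leave aside how near either level comes to the truth.

For this pair the gap's move is 0.8 kcal/mol: within the 1.0 kcal/mol that covers eight cases of ten; and an order that cannot be called at B3LYP-D3(BJ)/def2-SVP is called at ωB97M-V/def2-TZVP: the lower barrier is the oxazol-2-yl member's.

How often such an estimate holds was counted on some computed cases of the class; for further cases it may hold less often.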